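Which bonds change in `CC[S@:3](=O)CC#N.C[C:9](=[O:1])[O:2][OH:7]>>CC[S@:3](=O)(CC#N)=[O:7].C[C:9]([OH:1])=[O:2]`, and what does its barrier come to in two kinds of calculation?

Two bonds have to be made, S3-O7 and H7-O1, and two have to be broken, O7-H7 and O7-O2. As drawn, from left to right, this step is an oxidation of a sulfoxide to a sulfone by a peracid. The barrier is computed for the neutral sulfoxide and the neutral peracid in the gas phase, so it gives no rate, and this step alone does not show how a sulfoxide compares with its sulfide.

Start with the sulfoxide: its sulfur, S3, bears an ethyl group, a cyanomethyl group and one doubly bonded oxygen. In the peracid, C9 bears a methyl group, the doubly bonded O1 and the singly bonded O2; O2 is joined to O7, and O7 ends the chain with H7. O7 is the oxygen that passes to S3, and H7 passes from O7 to O1. On the carbon, O2-C9 rises to a double bond and C9-O1 drops to a single bond. What is new in the sulfone is the S3-O7 double bond: S3 now bears two doubly bonded oxygens beside its two carbon groups. In the other product, C9 bears O2 as its doubly bonded oxygen and O1 as a hydroxyl oxygen holding the former H7.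

Electronic energies in the gas phase, barriers from the separated molecules; both levels on geometries from B3LYP-D3(BJ)/def2-SVP. The barrier of this step: 23.4 kcal/mol at M06-2X/def2-TZVP; 20.0 kcal/mol at ωB97M-V/def2-TZVP; the move, -3.4 kcal/mol. Over 44 steps of the class, computed alike, that change has a median of -3.4 kcal/mol; its middle eight tenths run from -3.8 kcal/mol to -3.1 kcal/mol: this step lies inside that span. What carries over to a next step computed alike is the barrier at M06-2X/def2-TZVP plus the class's median, with an allowance of 0.4 kcal/mol, as an estimate of the barrier at ωB97M-V/def2-TZVP: eight of ten or more of the counted steps lay inside. Two distances for this step: 3.4 kcal/mol between its barriers at M06-2X/def2-TZVP and at ωB97M-V/def2-TZVP as they stand, 0.0 kcal/mol once the median is added (20.0 kcal/mol): the latter is within the allowance. This step is not among the 44 steps counted.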